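Two bonds have to be made in `CC/[CH:5]=[N+:7](\C)[CH2-:4].C[C:9]#[C:8]CO>>CC[C@@H:5]1[N:7](C)[CH2:4][C:9](C)=[C:8]1CO`: C5-C8 and C4-C9. Beyond these, C5-N7 drops to a single bond, and the triple bond C8-C9 becomes the double bond of the new ring. As drawn, from left to right, this step is a 1,3-dipolar cycloaddition of an azomethine ylide to an alkyne.

One partner, `CC/[CH:5]=[N+:7](\C)[CH2-:4]`, carries the formal positive charge on N7 and the formal negative charge on C4, a methylene end. N7 also bears a methyl group, and C5 bears an ethyl group and one hydrogen. The other partner, `C[C:9]#[C:8]CO`, has a methyl group on C9 and a hydroxymethyl group on C8. C8 and C9 each carry one substituent besides the triple bond, so neither end of the alkyne bears a hydrogen. The drawing pairs the ends of the two partners: C4 meets C9, the carbon with the methyl group, and C5 meets C8, the carbon with the hydroxymethyl group.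

The ring of `CC[C@@H:5]1[N:7](C)[CH2:4][C:9](C)=[C:8]1CO` holds five atoms, C5, N7, C4, C9 and C8 in that order. C5 is a stereocentre there, still bearing its ethyl group, and N7 and C4 carry no formal charge. C4 has two hydrogens and no carbon substituent outside the ring, and it keeps both hydrogens. The hydroxyl oxygen stays as drawn on both sides.

Two conventions apply to the numbers that follow. The setting, unless another is named: electronic energy, B3LYP-D3(BJ)/def2-SVP, the gas phase, with a barrier measured from the complex of the two partners. In this account, by bond order is meant the Wiberg bond order in the IAO basis.

Where along the path does the transition state lie? 25% of the stretch of the path in which the bonds change lies before the transition state. The atoms to look at are C5 and C8, and C4 and C9: 25% into the stretch of the path in which the bonds change, the electronic energy at B3LYP-D3(BJ)/def2-SVP in the gas phase stands at 2.1 kcal/mol above the complex of the two partners; C5-C8 is 2.61 Å long (bond order 0.15), C4-C9 is 2.53 Å long (0.18).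

How high is the barrier at this saddle point? The calculation gives a barrier of 2.1 kcal/mol in electronic energy above the complex of the two partners at B3LYP-D3(BJ)/def2-SVP in the gas phase. Beside it stands a barrier of 2.9 kcal/mol in electronic energy above the complex of the two partners at ωB97M-V/def2-TZVP//B3LYP-D3(BJ)/def2-SVP in the gas phase.

How far have the forming bonds C5-C8 and C4-C9 come at the transition state? Early or late is judged here by the bond orders: on average the two forming bonds have come 16% of their way at the transition state (early under 40%, late over 60%), which makes it early; the place on the way, in per cent of the stretch, is a second measure. The path runs in two stages through a single transition state, with no minimum between them.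

Then the bonds to look at are C5-C8 and C4-C9: 99% into the stretch of the path in which the bonds change, the electronic energy at B3LYP-D3(BJ)/def2-SVP in the gas phase stands at 55.3 kcal/mol below the complex of the two partners; C5-C8 is 1.71 Å long (bond order 0.90), C4-C9 is 1.55 Å long (0.97). The path goes on beyond the point at 99% of that stretch: the energy there is still 21.4 kcal/mol above the minimum at the product end of the path. The step has a reaction energy of -76.7 kcal/mol in electronic energy between the minima at the two ends of the path at B3LYP-D3(BJ)/def2-SVP in the gas phase.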